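How high is the barrier for `CO[C:6](=[CH2:8])/[CH:9]=[CH:2]/COC/[CH:4]=[CH:3]/C>>CO[C:6]1=[CH:9][C@H:2]2COC[C@H:4]2[C@H:3](C)[CH2:8]1`, and what does the top of the climb look like?

On seeing these structures the forecaster thought of a single concerted event that would make both C2-C4 and C8-C3. As drawn, from left to right, this step is an intramolecular Diels-Alder reaction.

Read the drawing with me first, atom by atom. The chain starts at the methylene end C8 and runs through C6, which bears the methoxy group, on to C9 and C2. The bonds C8-C6 and C9-C2 are drawn double. From C2, a methylene group, an oxygen atom and a second methylene group lead to C4. C4 is double-bonded to C3, and C3 carries a methyl group. Two bonds form, C8-C3 and C2-C4. C8-C6, C9-C2 and C3-C4 each drop to a single bond, and C6-C9 rises to a double bond. So a six-membered ring closes through C8, C6, C9, C2, C4 and C3, and the ether link closes a five-membered ring through C2 and C4.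

Now let us follow the reasoning on the height of the barrier. The forecaster reasoned that the alkene had no activating acceptor and that this should weigh on the barrier. The methoxy group was thought to offset part of this by making the diene a better donor. Closing within one molecule should help as well, though the forecaster expected the tether's lost freedom to cost something. The forecaster reasoned from this balance to a figure for the barrier.

Next came the two new bonds. The forecaster pictured the short tether holding C2 close to C4. It reasoned that C2-C4 should therefore be the shorter bond at the transition state. The forecaster expected C8-C3 to be the longer one, since the methyl group on C3 would stand where C8 had to approach. The forecaster concluded that the transition state would be central.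

We now have the height, the two lengths and the position along the path to look at in turn. The setting, unless another is named: free energy (low modes after Grimme, 1 atm), PBE0-D3(BJ)/def2-TZVP//B3LYP-D3(BJ)/def2-SVP, the gas phase, with a barrier measured from the minimum at the reactant end of the path. The path runs in one stage.

How high is the climb? For the way up from `C=C(/C=C/COC/C=C/C)OC`, the calculation gives a barrier of 24.9 kcal/mol at PBE0-D3(BJ)/def2-TZVP//B3LYP-D3(BJ)/def2-SVP in the gas phase, in free energy (low modes after Grimme, 1 atm), above the minimum at the reactant end of the path. The blind forecast of 27.0 kcal/mol for the barrier in free energy (low modes after Grimme, 1 atm) above the minimum at the reactant end of the path at PBE0-D3(BJ)/def2-TZVP//B3LYP-D3(BJ)/def2-SVP in the gas phase turned out 2.1 kcal/mol too high. Beyond the top lies the product `COC1=C[C@H]2COC[C@H]2[C@H](C)C1`, which the calculation places at a reaction energy of -34.5 kcal/mol at PBE0-D3(BJ)/def2-TZVP//B3LYP-D3(BJ)/def2-SVP in the gas phase, in free energy (low modes after Grimme, 1 atm), between the minima at the two ends of the path.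

Now look at the top itself. At the transition state the ring fusion is cis. The optimised structure has C8-C3 at 2.22 Å at the transition state. The forecast of 2.38 Å for C8-C3 turned out 0.16 Å too long. In the finished ring this bond stands with C8-C3 at 1.53 Å at the product end of the path. The other new bond comes next, with C2-C4 at 2.25 Å at the transition state. The forecast of 2.15 Å for C2-C4 turned out 0.10 Å too short, which counts as a hit. Its final value is C2-C4 at 1.55 Å at the product end of the path.

Lengths are one measure, and bond orders are another: by bond order is meant the Wiberg bond order in the IAO basis, by charge the IAO charge, at B3LYP-D3(BJ)/def2-SVP. Along the old chain, the saddle point shows a bond order of 1.42 for C8-C6 at the transition state, a bond order of 1.50 for C9-C2 and a bond order of 1.32 for C6-C9. The alkene carbons have a bond order of 1.48 for C3-C4.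

And how far have the new bonds come? The bond order of C8-C3 at the transition state, 0.38, and that of C2-C4, 0.34, are about the same. C8-C3 has made 38% of its change in bond order at the transition state, and C2-C4 has made 34% of its change in bond order. The two forming bonds have made 36% of their change in bond order on average. The blind forecast that the transition state would be central does not hold: the transition state is early.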